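`CO[C@@:3]12[CH:5]=[CH:11][C@@H:2]([CH2:4][CH2:1]1)[C:6](C(F)(F)F)=[C:10]2[N+](=O)[O-]`

Start with the bridgeheads, and tell me what you see. C3 carries a methoxy group, and its neighbour C10 carries a nitro group. C2 carries a hydrogen, and its neighbour C6 carries a trifluoromethyl group. C6 and C10 share a double bond, C5 and C11 share another, and a two-carbon bridge of C4 and C1 joins C2 to C3. Here is the step: `CO[C@@:3]12[CH:5]=[CH:11][C@@H:2]([CH2:4][CH2:1]1)[C:6](C(F)(F)F)=[C:10]2[N+](=O)[O-]>>CO[c:3]1[cH:5][cH:11][cH:2][c:6](C(F)(F)F)[c:10]1[N+](=O)[O-].[CH2:4]=[CH2:1]`.

The step drawn here, read from left to right, is a retro-Diels-Alder loss of an alkene from a bicyclooctadiene to an arene.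

What has to change? C3-C1 and C2-C4 break, and C4-C1 rises to a double bond. What might you have foreseen from the drawing alone? The forecaster reasoned that the gain from the new arene would emerge only late on the path. The forecaster expected the push-pull stabilization of the product to lower the barrier somewhat. The forecaster judged that forming the arene would outweigh the loss of the two sigma bonds, and it expected the double bond already conjugated in the reactant to moderate that gain.

How high is the climb? First, the convention: the level is ωB97M-V/def2-TZVP//B3LYP-D3(BJ)/def2-SVP in the gas phase, the energies are given in electronic energy and a barrier is counted from the reactant at its lowest located minimum, unless something else is named. The calculation arrives at a barrier of 34.1 kcal/mol in electronic energy above the reactant at its lowest located minimum at ωB97M-V/def2-TZVP//B3LYP-D3(BJ)/def2-SVP in the gas phase. The blind forecast of 33.0 kcal/mol for the barrier in electronic energy above the reactant at its lowest located minimum at ωB97M-V/def2-TZVP//B3LYP-D3(BJ)/def2-SVP in the gas phase came out 1.1 kcal/mol too low, which counts as a hit.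

Now you can walk through the kinds of energy. Zero-point energy is the vibrational energy that a molecule keeps even in its lowest vibrational state. Include that term and the climb stands at a barrier of 31.6 kcal/mol in electronic energy with zero-point energy above the reactant at its lowest located minimum at ωB97M-V/def2-TZVP//B3LYP-D3(BJ)/def2-SVP in the gas phase. Enthalpy comes next, with a barrier of 31.9 kcal/mol in enthalpy above the reactant at its lowest located minimum at ωB97M-V/def2-TZVP//B3LYP-D3(BJ)/def2-SVP in the gas phase. Free energy brings a barrier of 31.4 kcal/mol in free energy (harmonic, 1 atm) above the reactant at its lowest located minimum at ωB97M-V/def2-TZVP//B3LYP-D3(BJ)/def2-SVP in the gas phase. Give the low modes their other treatment and you reach a barrier of 31.3 kcal/mol in free energy (low modes after Grimme, 1 atm) above the reactant at its lowest located minimum at ωB97M-V/def2-TZVP//B3LYP-D3(BJ)/def2-SVP in the gas phase. Change the standard state as well and you have a barrier of 31.3 kcal/mol in free energy (low modes after Grimme, 1 M) above the reactant at its lowest located minimum at ωB97M-V/def2-TZVP//B3LYP-D3(BJ)/def2-SVP in the gas phase. The harmonic counterpart is a barrier of 31.4 kcal/mol in free energy (harmonic, 1 M) above the reactant at its lowest located minimum at ωB97M-V/def2-TZVP//B3LYP-D3(BJ)/def2-SVP in the gas phase.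

From where do you count? Up to here the zero has been the one named at the start. The minimum at the reactant end of the path is a starting point of its own, and from it you get a barrier of 33.2 kcal/mol in electronic energy above the minimum at the reactant end of the path at ωB97M-V/def2-TZVP//B3LYP-D3(BJ)/def2-SVP in the gas phase.

And where does the step lead? The path closes on a -2.2 kcal/mol reaction energy in electronic energy between the minima at the two ends of the path at ωB97M-V/def2-TZVP//B3LYP-D3(BJ)/def2-SVP in the gas phase. The geometry method has a -9.3 kcal/mol reaction energy in electronic energy between the minima at the two ends of the path at B3LYP-D3(BJ)/def2-SVP in the gas phase. The calculation also gives a 3.2 kcal/mol reaction energy in electronic energy between the separate, relaxed molecules of the two sides at ωB97M-V/def2-TZVP//B3LYP-D3(BJ)/def2-SVP in the gas phase. The blind forecast of -16.0 kcal/mol for the reaction energy in electronic energy between the separate, relaxed molecules of the two sides at ωB97M-V/def2-TZVP//B3LYP-D3(BJ)/def2-SVP in the gas phase came out 19.2 kcal/mol too low.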